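Two carbon-carbon bonds have to be made when `C/[N+:6]([CH2-:4])=[CH:1]\c1ccc(F)cc1` meets `FC(F)[C:3]#[CH:7]`, and the drawing shows none broken outright. C1 and C4 are the two ends of the reactant that holds N6: C1 carries the fluorophenyl ring and one hydrogen, and C4 is a methylene end. C3 and C7 are the two carbons of the triple bond in the other reactant: C3 carries the difluoromethyl group, C7 a hydrogen. Each of C1 and C4 has to take one of these two carbons. Whatever the pairing, C1-N6 drops to a single bond, and the triple bond between C3 and C7 ends up as a double bond. Both outcomes hold a five-membered ring made of N6, C1, C4, C3 and C7.

A sceptic asks at once what the drawing leaves open, and it leaves open the pairing. One possibility makes C1-C3 and C4-C7: `C/[N+:6]([CH2-:4])=[CH:1]\c1ccc(F)cc1.FC(F)[C:3]#[CH:7]>>C[N:6]1[CH2:4][CH:7]=[C:3](C(F)F)[C@H:1]1c1ccc(F)cc1`. This path goes by the name substituted carbon at substituted carbon, and it ends in `C[N:6]1[CH2:4][CH:7]=[C:3](C(F)F)[C@H:1]1c1ccc(F)cc1`. The other possibility makes C1-C7 and C4-C3: `C/[N+:6]([CH2-:4])=[CH:1]\c1ccc(F)cc1.FC(F)[C:3]#[CH:7]>>C[N:6]1[CH2:4][C:3](C(F)F)=[CH:7][C@H:1]1c1ccc(F)cc1`. Its name is substituted carbon at unsubstituted carbon, and it ends in `C[N:6]1[CH2:4][C:3](C(F)F)=[CH:7][C@H:1]1c1ccc(F)cc1`. The two products differ in one thing: the difluoromethyl group stands on the ring carbon bonded to C1 in the former and on the ring carbon bonded to C4 in the latter. The drawings leave several questions unanswered. How long are the forming bonds at each transition state? How high is each barrier? Is the gap between the two barriers large enough to name one path? Do the two bonds of a pair make progress at one pace?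

Start with the substituted carbon at substituted carbon path. Its reacting atoms form a ring of five atoms at the transition state, and the next thing to know is what separates those atoms. The calculation finds that C4-C7 at the transition state of the substituted carbon at substituted carbon path, 2.51 Å, is shorter than C1-C3, 2.62 Å. The substituted carbon at unsubstituted carbon path also passes through a ring of five reacting atoms. What does its pair of distances look like? In the optimised structure, C1-C7 at the transition state of the substituted carbon at unsubstituted carbon path, 2.53 Å, and C4-C3, 2.53 Å, are about the same.

For the energies, unless the sentence names something else, read every energy as electronic energy at ωB97M-V/def2-TZVP on geometries from B3LYP-D3(BJ)/def2-SVP in the gas phase and every barrier as measured from the separated molecules. How high does each transition state stand, then? In the calculation, the barrier in electronic energy above the separated molecules at ωB97M-V/def2-TZVP//B3LYP-D3(BJ)/def2-SVP in the gas phase on the substituted carbon at unsubstituted carbon path, -5.9 kcal/mol, and that on the substituted carbon at substituted carbon path, -5.9 kcal/mol, are about the same. A sceptic still wants the gap spelled out in one figure. By the calculation, the barrier in electronic energy above the separated molecules at ωB97M-V/def2-TZVP//B3LYP-D3(BJ)/def2-SVP in the gas phase of the substituted carbon at substituted carbon path and that of the substituted carbon at unsubstituted carbon path lie 0.0 kcal/mol apart, which counts as about the same. Can either path be named on that evidence? The substituted carbon at substituted carbon path and the substituted carbon at unsubstituted carbon path lie too close to name a winner.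

That leaves the question of what, if anything, sets the two transition states apart, and each part of it needs its own check. By bond order is meant the Wiberg bond order in the IAO basis, by charge the IAO charge, at B3LYP-D3(BJ)/def2-SVP. Where along its path does each saddle point stand? The transition state is early in both paths. Does one forming bond run ahead of its partner in either path? C4-C7 and C1-C3 are about equally far along at the transition state of the substituted carbon at substituted carbon path. The other pairing gets the same test: C1-C7 and C4-C3 are about equally far along at the transition state of the substituted carbon at unsubstituted carbon path.

Charge is the next thing to check. On the reactant that holds N6, the two paths are about the same in the charge on C1 and the charge on C4, all at the transition state. Any difference has to be looked for on the two carbons of the former triple bond. The computed structures place -0.11 e on C3 at the transition state of the substituted carbon at substituted carbon path and -0.20 e on C7. The partner saddle point carries -0.11 e on C3 at the transition state of the substituted carbon at unsubstituted carbon path and -0.21 e on C7.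

What of the two products, with the difluoromethyl group in its two positions? The reaction energy in electronic energy between the separate, relaxed molecules of the two sides at ωB97M-V/def2-TZVP//B3LYP-D3(BJ)/def2-SVP in the gas phase on the substituted carbon at unsubstituted carbon path, -95.6 kcal/mol, and that on the substituted carbon at substituted carbon path, -96.3 kcal/mol, are about the same. One last check looks at the barriers from the method that supplied the geometries. The barrier in electronic energy above the separated molecules at B3LYP-D3(BJ)/def2-SVP in the gas phase on the substituted carbon at unsubstituted carbon path, -7.5 kcal/mol, and that on the substituted carbon at substituted carbon path, -8.2 kcal/mol, are about the same.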